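What happens to the bonds in `C/[N:1]=[C:4](\C)[O:9][C:7](=O)c1ccoc1>>C[N:1]([C:4](C)=[O:9])[C:7](=O)c1ccoc1`, and where does this step stand among the steps of its class?

As drawn, from left to right, this step is a Mumm rearrangement.

On the reactant side, N1 carries a methyl group and is joined by a double bond to C4. C4 carries a second methyl group and O9, and O9 links C4 to C7. C7 is a carbonyl carbon: it holds a doubly bonded oxygen and a furan ring, five-membered with one ring oxygen, attached through a ring carbon that is not next to that oxygen. This reactant is an isoimide, with O9 as the bridge between its two carbon centres C4 and C7. The product is an imide. In it, N1 has three carbon neighbours: its methyl group, C4 and C7. C4 is the carbonyl carbon of an acetyl group, with O9 as its carbonyl oxygen, and C7 is the carbonyl carbon of the acyl group that bears the furan ring. N1-C7 forms and O9-C7 breaks. C4-O9 rises to a double bond, and C4-N1 drops to a single bond.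

Each reaction energy is taken between the reactant and the product, each at its lowest located minimum; both levels are run on one set of geometries, from B3LYP-D3(BJ)/def2-SVP; the energies are electronic, in the gas phase.

This step's reaction energy is -14.1 kcal/mol at B3LYP/def2-SVP and -16.4 kcal/mol at B3LYP-D3(BJ)/def2-SVP; the shift is -2.3 kcal/mol.

Over 147 counted steps of this class, the shift has its median at -2.5 kcal/mol; -3.3 kcal/mol to -1.1 kcal/mol holds eight of ten; among those counted, this step lies inside that span.

On a further step of the class, take 2.5 kcal/mol off its reaction energy at B3LYP/def2-SVP to estimate the one at B3LYP-D3(BJ)/def2-SVP, give or take 1.4 kcal/mol, that span's farthest reach from its median; the margin is on the shift between the two levels alone, not on how accurate either level is.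

On this step: -14.1 kcal/mol less 2.5 kcal/mol gives -16.6 kcal/mol; at B3LYP-D3(BJ)/def2-SVP the calculation gives -16.4 kcal/mol; the difference, 0.2 kcal/mol, is inside the margin.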